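The first thought on seeing `[C@@H]1(C[C@H](CN(C1)c1nc(N2C[C@@H](C[C@@H](C2)N)N)n[c:6](n1)[Cl:9])N)N.C[S-:2]>>c1(N2C[C@@H](N)C[C@H](C2)N)n[c:6]([S:2]C)nc(n1)N1C[C@H](C[C@@H](N)C1)N.[Cl-:9]` concerned C6, the ring carbon that bears Cl9. What happens here is an attack of an anionic nucleophile at a halogen-bearing aromatic carbon. The ring around C6 has six atoms, three of them nitrogen, and each of its other two carbons carries a six-membered ring through that ring's nitrogen. Each of those outer rings bears two primary amino groups.

The forecaster reasoned that the methanethiolate would attack C6 and that negative charge would flow into the ring nitrogens before the chloride left. The forecaster reasoned that chloride would be a good leaving group, and it judged that sulfur would stabilise a tetrahedral adduct poorly. Any adduct should therefore be a very shallow feature, and a single transition state was expected. The two ring nitrogens beside C6 were thought to activate that position strongly. The two amino substituents were thought to donate lone pairs into the ring, which should raise the barrier. In the gas phase the anion's binding to the substrate should be partly lost as sulfur approached C6, and that loss would add to the barrier. A bare thiolate should be a potent nucleophile, and its charge should delocalise well. Loss of chloride should also be favourable. The forecaster concluded that these effects would partly offset one another in the barrier. The forecaster expected the carbon-sulfur bond at the saddle point to be longer than in the product, and it expected the carbon-chlorine bond to be stretched relative to the reactant.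

A neural network potential named OrbMol v2 yielded both energies and geometries. Throughout, the measure is gas-phase free energy (298 K and 1 atm, low modes treated after Grimme), from the complex of the two partners. The computation finds a barrier of 15.2 kcal/mol. The blind forecast of 15.0 kcal/mol for the barrier lay 0.2 kcal/mol too low. For the step as a whole, the computed value is a reaction energy of -38.7 kcal/mol, from one end of the path to the other, with the products together as one complex. One conformer and arrangement of the partners was followed, and a lower one may exist.

Now the geometry, where C6-S2 forms and C6-Cl9 breaks. Here GFN2-xTB provided both the charges and the Wiberg bond orders. The product has C6-S2 at 1.76 Å at the product end. The saddle point has C6-S2 at 2.86 Å in the transition structure. The guess of 2.15 Å for C6-S2 turned out 0.71 Å too short. The optimised structure at the transition state also carries C6-S2 with a bond order of 0.23 and C6-Cl9 with a bond order of 0.94. On the chlorine side, the reactants show C6-Cl9 at 1.75 Å at the reactant end of the path. The saddle point shows C6-Cl9 at 1.74 Å in the transition structure. The guess of 2.05 Å for C6-Cl9 came out 0.31 Å too long. The potential aims to copy ωB97M-V in def2-TZVPD. To match DFT on similar steps, the energy of the saddle point was lowered by three tenths of a kcal/mol.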